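Start at the reactant end of the path, before any bond has started to change, and take the whole reaction as drawn: `COC(=O)[C:6]1=[C:10](C(=O)N(C)C)[N:5](C)[C:3](=[O:7])[C:2]1=[O:4]>>COC(=O)[C:6](/[C:10](C(=O)N(C)C)=[N:5]/C)=[C:2]=[O:4].[C-:3]#[O+:7]`. As drawn, from left to right, this step is a loss of carbon monoxide from a pyrrole-2,3-dione to an imidoylketene.

The starting material, `COC(=O)[C:6]1=[C:10](C(=O)N(C)C)[N:5](C)[C:3](=[O:7])[C:2]1=[O:4]`, is one five-membered ring made of C2, C3, N5, C10 and C6. Walk round it as you would on a bench notebook sketch. C2 and C3 are bonded to each other, and each carries a carbonyl oxygen: O4 on C2, O7 on C3. N5 is the ring nitrogen. It is bonded to C3 and C10 and carries a methyl group. C10 carries the dimethylamide group. C6 carries the methyl ester group and is bonded to C2. C6-C10 is the ring's carbon-carbon double bond.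

On the product side the ring is gone. The open-chain product is `C/[N:5]=[C:10](\C(=O)N(C)C)[C:6](=[C:2]=[O:4])C(=O)OC`, and the small molecule is `[C-:3]#[O+:7]`, which holds C3 and O7. The methyl group on N5, the dimethylamide group on C10 and the methyl ester group on C6 all come through the step untouched, and the bonds that tie them on are absent from the list of changes.

Now the bookkeeping. Two bonds break, N5-C3 and C3-C2. Both of them end at C3, so that carbon leaves with O7 as its one partner. No new bond forms between atoms that started apart. Everything else is a change of order among neighbours. N5-C10 rises to a double bond. C6-C10 drops to a single bond. C2-C6 rises to a double bond. C3-O7 goes from the double bond of a ring carbonyl to the triple bond drawn for carbon monoxide. C2-O4 is drawn as a double bond on both sides of the arrow. In the open-chain product C2 has two neighbours, C6 and O4, each joined by a double bond, and that is the ketene unit. C6 has three neighbours: C2, C10 and the ester carbon. Carbon monoxide is drawn with a formal negative charge on C3 and a formal positive charge on O7; no other atom on either side carries a formal charge.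

Counted from the minimum at the reactant end of the path, the energies are electronic, at B3LYP-D3(BJ)/def2-SVP in the gas phase; how far a bond has come is measured by the share made of its change in Wiberg bond order from end to end of the path. 44.0 kcal/mol is the barrier, +34.4 kcal/mol the reaction energy. The saddle point has N5-C3 at 2.11 Å (bond order 0.29) and C3-C2 at 2.32 Å (bond order 0.22). On the mean the two breaking bonds have come 74% of their way at the saddle point; the 49 steps of its class computed alike show a median of 75%, eight of ten between 71% and 78%: this step lies inside that span. Halved at the median of their reaction energies, +39.7 kcal/mol, these steps show a median of 73% at the saddle points of the less uphill half and of 75% in the other half: in this class the bonds have come less far at the saddle points of the less uphill steps; this step is of the less uphill half. Three classes, computed alike and ordered by their median reaction energies, each with that median and, behind it, the median of how far the bonds have come at its saddle points: a diimide reduction of an alkene, 222 steps: -71.4 kcal/mol, 21%; a [2+2] cycloaddition of a ketene with an alkene to a cyclobutanone, 53 steps: -28.4 kcal/mol, 41%; this step's class, 49 steps: +39.7 kcal/mol, 75%. In this step's class the bonds have come within 4 points of the class's median in eight of ten or more of the steps: so much to allow for on a next step of the class; less far the less uphill that next step is. B3LYP-D3(BJ)/def2-SVP puts this step's reaction energy too high: on the same geometries ωB97M-V/def2-TZVP gives +24.9 kcal/mol. At ωB97M-V/def2-TZVP the median reaction energy for this step's class would be about +31 kcal/mol in place of +39.7 kcal/mol.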